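`C[C@@:5]1(c2ccncc2)[CH2:9][CH:2]=[N:8]1>>C/[C:5](c1ccncc1)=[N:8]\[CH:2]=[CH2:9]`

`C[Si](C)(C)O[C@:5]1(C)[CH2:9][CH:2]=[N:8]1>>C[Si](C)(C)O/[C:5](C)=[N:8]/[CH:2]=[CH2:9]`

One class holds both reactions shown: taken from left to right as drawn, either one is a four-electron ring opening of a 1-azetine.

Both reactions share one core. On the left-hand side of the 4-pyridyl member, as of the trimethylsiloxy member, stands a four-membered ring of three carbons and one nitrogen; on the right-hand side of each stands an open chain. The ring atoms carry the labels C5, C9, C2 and N8, in that sequence around the ring. In both members C9-C5 is lost, and these four atoms form no ring on the right-hand side. C2-N8 drops to a single bond. C9-C2 rises to a double bond, which gives the chain a terminal methylene end, and N8-C5 rises to a double bond.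

The one group changed between the members stands on C5. In the 4-pyridyl member it is a pyridine ring, joined to C5 through the ring carbon opposite its nitrogen. In the trimethylsiloxy member it is an oxygen bonded to C5 and to a silicon that bears three methyl groups. On the left-hand side, C5 bears this group as a ring atom bonded to C9 and N8. On the right-hand side, the group is on C5 as a substituent of the N8-C5 double bond. On each side, then, the group stands directly on an atom whose bonds change, while the pyridine nitrogen and the silicon lie further off.

The same structures, those optimised at B3LYP-D3(BJ)/def2-SVP, are used at both levels; lower means further towards the negative; at 1.0 kcal/mol or less apart, two reaction energies are too close to call; neither the kind of energy nor the medium changes: each number is an electronic reaction energy in the gas phase; for both members the reaction energy is taken between the reactant and the product, each at its lowest located minimum, right-hand side less left-hand side.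

The reaction energies at B3LYP/def2-SVP are -13.1 kcal/mol (the 4-pyridyl member) and -20.6 kcal/mol (the trimethylsiloxy member); the two differ by 7.5 kcal/mol, with the trimethylsiloxy member the lower.

At B3LYP-D3(BJ)/def2-SVP, -11.7 kcal/mol is computed as the reaction energy of the 4-pyridyl member, -19.3 kcal/mol as that of the trimethylsiloxy member; the difference comes to 7.6 kcal/mol, and the lower value belongs to the trimethylsiloxy member.

Subtracting the 4-pyridyl member's reaction energy from the trimethylsiloxy member's gives the energy of a formal exchange: the trimethylsiloxy member's reaction forwards, the 4-pyridyl member's backwards.

As the level changes, the 4-pyridyl member's reaction energy shifts by +1.4 kcal/mol, the trimethylsiloxy member's by +1.3 kcal/mol: the difference goes from -7.5 kcal/mol to -7.6 kcal/mol, a change of 0.1 kcal/mol.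

From 336 reactions of this class 399 pairs were formed and counted: the median shift of a reaction energy is 1.0 kcal/mol in size, the median change of a difference 0.3 kcal/mol; eight in ten differences change by 0.7 kcal/mol or less; ranking is possible at B3LYP/def2-SVP for 312 pairs: at B3LYP-D3(BJ)/def2-SVP the ranking comes out the same in 297, opposite in 1, too close to call in 14; this pair was itself counted.

If a further pair from the class is to be judged, take the difference at B3LYP-D3(BJ)/def2-SVP to be its value at B3LYP/def2-SVP: within 0.7 kcal/mol of that value eight times out of ten; the lower member stays the lower in 297 of 312 pairs that can be ranked; one reaction energy alone shifts by 1.0 kcal/mol in the median, at least double the 0.3 kcal/mol of a difference; what is measured is the change of level, not the error of either level.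

For this pair the rule is off by 0.1 kcal/mol, a miss within the 0.7 kcal/mol that covers eight pairs in ten; at B3LYP/def2-SVP as at B3LYP-D3(BJ)/def2-SVP, the lower reaction energy belongs to the trimethylsiloxy member.

How often such an estimate holds was counted on some computed cases of the class; for further cases it may hold less often.

On the same geometries the more reliable ωB97M-V/def2-TZVP gives reaction energies of -4.7 kcal/mol for the 4-pyridyl member and -13.8 kcal/mol for the trimethylsiloxy member.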